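What can be read off the drawing alone? The reactant `C[O:7][C@H:1](O)[CH:2]=[C:6](O)O` has a saturated carbon, C1, that bears a hydroxyl group, a hydrogen and the methoxy oxygen O7. Next to C1 stands C2, and C2 is drawn with a double bond to C6, which bears two hydroxyl groups. In the product `C[O:7][C:6](O)(O)/[CH:2]=[CH:1]/O` the methoxy oxygen sits on C6, beside the same two hydroxyl groups. C1 keeps its hydroxyl group and is now part of a double bond. So C1-O7 breaks and C6-O7 forms. C6-C2 drops to a single bond, and C1-C2 rises to a double bond. The reacting atoms C1, C2, C6 and O7 form a ring of four atoms at the transition state.

What would one expect from that alone? The forecaster reasoned that the hydroxyl group on C1 could push the methoxy oxygen out with its lone pair. It thought that the positive charge left behind would spread over C2 to C6. The methoxy oxygen was expected to leave C1 before it swings over and bonds to C6. The forecaster concluded that the route would have one transition state but two recognisable stages. It judged that the cost of pulling the charges apart should set the barrier, and it assumed that the oxygen groups at both ends would temper that cost. The transition state was expected to stand midway in the progress of the bonds.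

Before any number can be weighed, two conventions have to be known. On the energies: energies are given in electronic energy at B3LYP-D3(BJ)/def2-SVP in the gas phase, unless something else is named, and a barrier is counted from the minimum at the reactant end of the path. On the bonds: by bond order is meant the Wiberg bond order in the IAO basis, by charge the IAO charge.

Where do the two carbon-oxygen contacts stand at the reactant end of the stretch? In the calculation, at 1% of the stretch of the path in which the bonds change the electronic energy at B3LYP-D3(BJ)/def2-SVP in the gas phase is 22.9 kcal/mol above the minimum at the reactant end of the path, with C6-O7 at 2.57 Å (bond order 0.02), C1-O7 at 1.53 Å (0.84).

The next thing to know is where the top of the path lies. Computed along the path, the transition state comes at 49% of the stretch of the path in which the bonds change. As to its position, the blind forecast that the transition state would be central holds: judged by how far the bond changes have come, the transition state is central.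

How high is that top? The path's own level yields a barrier in electronic energy above the minimum at the reactant end of the path at B3LYP-D3(BJ)/def2-SVP in the gas phase that comes to 47.6 kcal/mol. Single points on the same geometries yield a barrier in electronic energy above the minimum at the reactant end of the path at ωB97M-V/def2-TZVP//B3LYP-D3(BJ)/def2-SVP in the gas phase that comes to 52.9 kcal/mol. The blind forecast of 36.0 kcal/mol for the barrier in electronic energy above the minimum at the reactant end of the path at B3LYP-D3(BJ)/def2-SVP in the gas phase lies 11.6 kcal/mol under the calculated value.

Which of the two contacts to O7 has come further at the top? By the bond orders, C1-O7 is further along than C6-O7 at the transition state. A sceptic wants the same question put to the whole path and not to one point only. For the bond that breaks, C1-O7 is half changed at 32% of the stretch of the path in which the bonds change. For the bond that forms, C6-O7 is half changed at 69% of that stretch. On the sequence: the blind forecast that C1-O7 would change before C6-O7 along the path holds: along the path C1-O7 changes before C6-O7.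

Does that gap split the path into separate parts? Concerning the shape of the path, the forecast that the path would run in two stages does not hold: along the path the bonds change in one stage.

What remains to look at is the product end, where O7 should be checked against both carbons once again. There, at 99% of the stretch of the path in which the bonds change the electronic energy at B3LYP-D3(BJ)/def2-SVP in the gas phase is 18.8 kcal/mol above the minimum at the reactant end of the path, with C6-O7 at 1.51 Å (bond order 0.83), C1-O7 at 2.52 Å (0.03).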